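`CC[CH:9]=[C:3]=O.CC[C:4](C)=[C:2]=O`

C9-C2 and C3-C4 are the bonds to make in `CC[CH:9]=[C:3]=O.CC[C:4](C)=[C:2]=O>>CC[C@H:9]1[C:3](=O)[C@:4](C)(CC)[C:2]1=O`. No bond breaks outright: every atom of the two ketenes ends up in the product, so this is a plain joining of two molecules. The other two changes sit inside the ketenes. C9-C3 drops to a single bond. C4-C2 drops to a single bond.

Take the left-hand ketene, `CC[CH:9]=[C:3]=O`. C9 carries an ethyl group and one hydrogen, and C3 is the carbonyl carbon, double-bonded to both C9 and its oxygen. The right-hand ketene, `CC[C:4](C)=[C:2]=O`, has an ethyl and a methyl group on C4 and no hydrogen there, and C2 is its carbonyl carbon.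

Now trace the pairing. Each new bond runs from the carbonyl carbon of one ketene to the substituted end of the other: C9 bonds to C2, and C3 bonds to C4. Read round the product, `CC[C@H:9]1[C:3](=O)[C@:4](C)(CC)[C:2]1=O`, and the ring runs C9, C3, C4, C2 and back to C9. That makes a four-membered ring, all carbon. C3 and C2 stand across the ring from each other, each holding its oxygen as a ketone, and C9 and C4 stand across from each other on the other diagonal. C9 keeps its hydrogen and its ethyl group, C4 keeps its methyl and ethyl groups, and both are stereocentres in the product, with the configuration as drawn.

The practical question for anyone planning this coupling is how much energy it takes to carry the two ketenes over the saddle point.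

Each number in a solvent rests on single points at the gas-phase geometries, in electronic energy at B3LYP-D3(BJ)/def2-SVP, and is set against the gas phase; the barrier is counted from the complex of the two partners; up to 0.5 kcal/mol counts as about the same. For this pair of ketenes, the calculation gives a barrier of 22.2 kcal/mol in the gas phase. For acetonitrile, the conductor-like model lowers the barrier by 7.3 kcal/mol; SMD lowers it by 7.3 kcal/mol. For toluene, the conductor-like model lowers the barrier by 3.8 kcal/mol; SMD lowers it by 3.4 kcal/mol. Of the two solvents in the conductor-like model, acetonitrile gives the lower barrier, by 3.5 kcal/mol. The charges are IAO charges. The labelled atoms are C9 and C3 of the left-hand ketene and C4 and C2 of the right-hand one: C9-C2 and C3-C4 form, while C9-C3 and C4-C2 each drop to a single bond. Signs aside, the labelled atoms bear 0.23 e less charge at the transition state than at the reactant end of the path. Of every 100 steps computed alike whose labelled atoms bear over 0.10 e less charge, signs aside, at the transition state, acetonitrile in the conductor-like model lowers the barrier in 31, leaves it about the same in 35 and raises it in 34: this step is one of the 31 with the lower barrier; in SMD acetonitrile lowers this step's barrier.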